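`CCOC(=O)[C:6]1=[CH:9][CH2:5][S:7](=O)(=O)[CH2:1][CH:10]=[C:3]1C`

How far apart do the two calculated barriers for this ring's loss of sulfur dioxide lie, and what do I allow for on a next step of the same kind?

Let us start with what sits at the atoms that react. S7 carries two oxygens and has a methylene carbon on each side, C1 and C5. Next to C5 stands C9, which bears one hydrogen and is double-bonded to C6, and C6 carries the ethyl ester group. Next to C1 stands C10, which also bears one hydrogen and is double-bonded to C3, and C3 carries a methyl group. C3 and C6 are joined directly, and the ring has seven atoms: S7, C1, C10, C3, C6, C9 and C5. The reaction as drawn is `CCOC(=O)[C:6]1=[CH:9][CH2:5][S:7](=O)(=O)[CH2:1][CH:10]=[C:3]1C>>CCOC(=O)/[C:6]([CH:9]=[CH2:5])=[C:3](\C)[CH:10]=[CH2:1].O=[S:7]=O`.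

The step drawn here, read from left to right, is a cheletropic loss of sulfur dioxide from a 2,7-dihydrothiepine 1,1-dioxide to a hexa-1,3,5-triene whose middle double bond is cis along the chain.

In the triene that forms, the chain runs cis through the middle double bond, so the two other groups on that bond, one of them a methyl group, stand cis to each other; whether the bond is labelled E or Z depends only on the priority ranks of its groups.

Two bonds break, C5-S7 and C1-S7, and S7 leaves with its two oxygens as sulfur dioxide, `O=S=O`. C5-C9 rises to a double bond, and C10-C1 rises to a double bond. C9-C6 drops to a single bond, and C3-C10 drops to a single bond. C6-C3 rises to a double bond. In the triene `[CH2:1]=[CH:10]/[C:3](C)=[C:6](\[CH:9]=[CH2:5])C(=O)OCC`, C6 now bears the ester group and a vinyl group made of C9 and C5, while C3 bears the methyl group and a vinyl group made of C10 and C1.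

Gas phase, electronic energies, barriers from the reactant at its lowest located minimum; the geometries come from B3LYP-D3(BJ)/def2-SVP.

+5.3 kcal/mol: by so much this step's barrier moves from B3LYP-D3(BJ)/def2-SVP, 22.6 kcal/mol, to B3LYP-D3(BJ)/def2-TZVP, 27.9 kcal/mol.

Among the 109 steps of its class computed alike the median move is +4.9 kcal/mol; between +4.3 kcal/mol and +5.3 kcal/mol lie eight of ten: this step lies at the upper edge of that span.

For a next step computed alike expect the barrier at B3LYP-D3(BJ)/def2-TZVP within 0.6 kcal/mol of its barrier at B3LYP-D3(BJ)/def2-SVP plus the class's median: eight of ten or more of the counted steps lay inside.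

Taken as it is, this step's barrier at B3LYP-D3(BJ)/def2-SVP misses the one at B3LYP-D3(BJ)/def2-TZVP by 5.3 kcal/mol; with the median added the sum reads 27.5 kcal/mol and misses by 0.4 kcal/mol: within the allowance.

None of the 109 steps counted is this step. This step's barrier is better taken from ωB97M-V/def2-TZVP, which on the same geometries gives 39.8 kcal/mol.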